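Which groups sit on or next to the reacting atoms in `C[Si](C)(C)[C:7](=[O:2])[CH:4]=[C:1]=[O:10].C1C[C:3](=[O:5])C1>>C[Si](C)(C)[C:7]1=[CH:4][C:1](=[O:10])[O:5][C:3]2(CCC2)[O:2]1`?

The step drawn here, read from left to right, is a [4+2] cycloaddition of an alpha-oxoketene with a carbonyl compound to a 1,3-dioxin-4-one.

What stands on the left? One molecule is an open chain: C7 carries a trimethylsilyl group and is doubly bonded to O2, its other neighbour is C4, which bears one hydrogen and is doubly bonded to C1, and C1 is doubly bonded to O10. The other molecule is cyclobutanone, where C3 is doubly bonded to O5 and joined to two methylene carbons of the ring.

What stands on the right? There is one molecule, with a six-membered ring and a four-membered ring that share one carbon. The new ring runs through C7, C4, C1, O5, C3 and O2.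

Which bonds are new, and which are gone? Two bonds form: O2-C3 and C1-O5. No bond breaks. O2-C7 drops to a single bond, C4-C1 drops to a single bond, C3-O5 drops to a single bond, and C7-C4 rises to a double bond.

What sits at the reacting atoms on the right? C3 is the shared carbon and carries both O2 and O5. C7 bears the trimethylsilyl group and O2. C1 bears O10 and O5.

The comparison is of electronic energies in the gas phase; one set of geometries, optimised at B3LYP-D3(BJ)/def2-SVP, serves both levels; reaction energies are differences between the separate, relaxed molecules of the two sides.

From M06-2X/def2-TZVP to ωB97M-V/def2-TZVP this step's reaction energy goes from -35.0 kcal/mol to -33.6 kcal/mol; that is a shift of +1.4 kcal/mol.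

Within the class, over 473 counted steps, the shift has its median at +1.9 kcal/mol; +1.2 kcal/mol to +2.5 kcal/mol holds eight of ten; among those counted, this step lies inside that span.

As to a further step of the class, its reaction energy at M06-2X/def2-TZVP plus 1.9 kcal/mol stands for the one at ωB97M-V/def2-TZVP, usually to within 0.7 kcal/mol, that span's farthest reach from its median; that margin is on the change of level alone.

For this step the rule yields -35.0 kcal/mol plus 1.9 kcal/mol, that is -33.1 kcal/mol; at ωB97M-V/def2-TZVP the calculation gives -33.6 kcal/mol, 0.5 kcal/mol away, inside the margin.

How often such an estimate holds was counted on some computed cases of the class; for further cases it may hold less often.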